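`C[SiH:9](C)[O:2]/[CH:4]=[CH:8]\[CH:6]=[N:1]\C1CC1>>C[SiH:9](C)[N:1](C1CC1)/[CH:6]=[CH:8]\[CH:4]=[O:2]`

`C/[N:1]=[CH:6]/[CH:8]=[CH:4]\[O:2][SiH:9](C)C>>C[N:1](/[CH:6]=[CH:8]\[CH:4]=[O:2])[SiH:9](C)C`

As drawn, from left to right, either reaction is a 1,5-shift of a silyl group from oxygen to nitrogen.

One change separates the two structures: the group on N1, a cyclopropyl ring in the cyclopropyl member and a methyl group in the methyl member. Everything else is shared. Each reactant is an open chain running O2, C4, C8, C6, N1. O2 carries the silyl group, which is Si9 with two methyls and one hydrogen on it. C4 is double-bonded to C8, C8 is singly bonded to C6, and C6 is double-bonded to N1, so the chain has an enol ether oxygen at one end and an imine nitrogen at the other. In both members N1-Si9 forms and O2-Si9 breaks, which puts the silyl group on the opposite end of the chain. The chain's bonds rearrange in the same step: C6-C8 rises to a double bond, C4-O2 rises to a double bond, N1-C6 drops to a single bond, and C8-C4 drops to a single bond. The varied group sits directly on N1, an atom that takes on a new bond. Each product is an aldehyde at C4, with a silylated nitrogen at the far end of the chain.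

At 1.0 kcal/mol or less a gap counts as too close to call; the barriers are given in electronic energy, in the gas phase; one set of geometries, from B3LYP-D3(BJ)/def2-SVP, serves both levels; a barrier means, for both members, the height above the reactant at its lowest located minimum. At M06-2X/def2-TZVP the barrier is 9.7 kcal/mol for the cyclopropyl member and 4.4 kcal/mol for the methyl member: the two lie 5.3 kcal/mol apart, and the methyl member has the lower barrier. At ωB97M-V/def2-TZVP, the cyclopropyl member has a barrier of 8.0 kcal/mol and the methyl member one of 3.6 kcal/mol: the two lie 4.4 kcal/mol apart, and the methyl member has the lower barrier. From M06-2X/def2-TZVP to ωB97M-V/def2-TZVP the cyclopropyl member's barrier moves by -1.7 kcal/mol and the methyl member's by -0.8 kcal/mol; the methyl member's barrier less the cyclopropyl member's makes a gap of -5.3 kcal/mol before the change and of -4.4 kcal/mol after, a move of 0.9 kcal/mol. Among 72 counted pairs that 62 reactions of the class form, the same change of level moves a barrier by 1.3 kcal/mol in the median and a pair's gap by 0.4 kcal/mol, sizes without sign; eight of ten gaps move by 0.7 kcal/mol or less; the order that is called at M06-2X/def2-TZVP, in 51 pairs, stands at ωB97M-V/def2-TZVP in 50, is turned round in none and is too close to call in 1; this pair is one of those counted. With a further pair of the class in view, the gap at ωB97M-V/def2-TZVP is usually found within 0.7 kcal/mol of the gap at M06-2X/def2-TZVP; against a gap's 0.4 kcal/mol, a barrier's own median move is 1.3 kcal/mol: twice as much or more; none of these numbers says how accurate either level is. Here the gap moves by 0.9 kcal/mol, which is beyond the allowance of 0.7 kcal/mol; the methyl member has the lower barrier at M06-2X/def2-TZVP and at ωB97M-V/def2-TZVP alike: the order holds.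

How often such an estimate holds was counted on some computed cases of the class; for further cases it may hold less often.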